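Two bonds have to be made in `N#Cc1cccc(-[c:2]2[n:9][n:7][cH:6][n:4][n:8]2)c1.C[C:10]#[CH:5]>>C[C:10]1=[CH:5][C@@H:6]2[N:7]=[N:9][C@@:2]1(c1cccc(C#N)c1)[N:8]=[N:4]2`: C2-C10 and C6-C5. As drawn, no bond has to break outright; the other changes are changes of bond order. The six-membered ring on the left holds four nitrogen atoms and the two carbons C2 and C6. C2 carries the cyanophenyl group and C6 a hydrogen, while in the alkyne C10 carries the methyl group and C5 a hydrogen. Each of C2-N8, C2-N9, N4-C6 and N7-C6 drops to a single bond, each of N8-N4 and N9-N7 rises to a double bond, and C10-C5 drops to a double bond. In the product C2 and C6 are bridgeheads, linked by three bridges of two atoms each: N9 and N7, N8 and N4, C10 and C5.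

As drawn, from left to right, this step is a Diels-Alder reaction of an azine with an alkyne.

The saddle point of this step and the minima on both sides were optimised at B3LYP-D3(BJ)/def2-SVP in the gas phase; each other level enters as a single point on those structures. How high does the saddle point stand above the separated molecules at each of these levels? What reaction energy belongs to each? And how far does each barrier lie from the value at the level where the structures were found?

For all that comes, unless the sentence names something else, read every energy as electronic energy at B3LYP-D3(BJ)/def2-SVP in the gas phase and every barrier as measured from the separated molecules.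

The reference for this discussion is a barrier of 12.7 kcal/mol in electronic energy above the separated molecules at B3LYP-D3(BJ)/def2-SVP in the gas phase. Exchanging the basis set gives a barrier of 10.9 kcal/mol in electronic energy above the separated molecules at B3LYP-D3(BJ)/6-31G(d)//B3LYP-D3(BJ)/def2-SVP in the gas phase. The next single point yields a barrier of 22.3 kcal/mol in electronic energy above the separated molecules at B3LYP/def2-SVP//B3LYP-D3(BJ)/def2-SVP in the gas phase. Its partner with the other basis set comes to a barrier of 20.5 kcal/mol in electronic energy above the separated molecules at B3LYP/6-31G(d)//B3LYP-D3(BJ)/def2-SVP in the gas phase. Two further levels complete the series. One of them has a barrier of 15.4 kcal/mol in electronic energy above the separated molecules at M06-2X/6-311+G(d,p)//B3LYP-D3(BJ)/def2-SVP in the gas phase. The calculation closes the series with a barrier of 11.7 kcal/mol in electronic energy above the separated molecules at PBE0-D3(BJ)/def2-TZVP//B3LYP-D3(BJ)/def2-SVP in the gas phase.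

Now the two ends of the path, with the levels in the same order. The series opens with a reaction energy of -36.1 kcal/mol in electronic energy between the separate, relaxed molecules of the two sides at B3LYP-D3(BJ)/def2-SVP in the gas phase. The second entry is a reaction energy of -39.1 kcal/mol in electronic energy between the separate, relaxed molecules of the two sides at B3LYP-D3(BJ)/6-31G(d)//B3LYP-D3(BJ)/def2-SVP in the gas phase. The third is a reaction energy of -26.6 kcal/mol in electronic energy between the separate, relaxed molecules of the two sides at B3LYP/def2-SVP//B3LYP-D3(BJ)/def2-SVP in the gas phase. Its neighbour in the series is a reaction energy of -29.6 kcal/mol in electronic energy between the separate, relaxed molecules of the two sides at B3LYP/6-31G(d)//B3LYP-D3(BJ)/def2-SVP in the gas phase. The fifth entry is a reaction energy of -36.3 kcal/mol in electronic energy between the separate, relaxed molecules of the two sides at M06-2X/6-311+G(d,p)//B3LYP-D3(BJ)/def2-SVP in the gas phase. The series ends with a reaction energy of -42.4 kcal/mol in electronic energy between the separate, relaxed molecules of the two sides at PBE0-D3(BJ)/def2-TZVP//B3LYP-D3(BJ)/def2-SVP in the gas phase.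

There remains the distance of each barrier from the reference, level by level. Set against B3LYP-D3(BJ)/def2-SVP, B3LYP-D3(BJ)/6-31G(d)//B3LYP-D3(BJ)/def2-SVP lowers the barrier, counted from the separated molecules, by 1.8 kcal/mol; both barriers are in electronic energy in the gas phase. For the next single point, set against B3LYP-D3(BJ)/def2-SVP, B3LYP/def2-SVP//B3LYP-D3(BJ)/def2-SVP raises the barrier, counted from the separated molecules, by 9.6 kcal/mol; both barriers are in electronic energy in the gas phase. For its partner, set against B3LYP-D3(BJ)/def2-SVP, B3LYP/6-31G(d)//B3LYP-D3(BJ)/def2-SVP raises the barrier, counted from the separated molecules, by 7.8 kcal/mol; both barriers are in electronic energy in the gas phase. Of the two further levels, one stands as follows in this comparison: set against B3LYP-D3(BJ)/def2-SVP, M06-2X/6-311+G(d,p)//B3LYP-D3(BJ)/def2-SVP raises the barrier, counted from the separated molecules, by 2.7 kcal/mol; both barriers are in electronic energy in the gas phase. For the last of the series, set against B3LYP-D3(BJ)/def2-SVP, PBE0-D3(BJ)/def2-TZVP//B3LYP-D3(BJ)/def2-SVP moves the barrier, counted from the separated molecules, by 1.0 kcal/mol: the two values count as about the same; both barriers are in electronic energy in the gas phase.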